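Bonds to make in `FC(F)[C:6]#[N+:3][S-:4].CN(c1ccccc1)[C:8]#[N:7]>>CN(c1ccccc1)[c:8]1[s:4][n:3][c:6](C(F)F)[n:7]1`: C6-N7 and S4-C8. What has to give is the multiple bonding in C6-N3 and N7-C8, both drawn as triple bonds. As drawn, from left to right, this step is a 1,3-dipolar cycloaddition of a nitrile sulfide to a nitrile.

The nitrile sulfide `FC(F)[C:6]#[N+:3][S-:4]` is a three-atom chain of C6, N3 and S4. C6 carries a difluoromethyl group, whose carbon bears two fluorines and one hydrogen, and is triply bonded to N3. N3 carries the formal plus charge. S4, singly bonded to N3, carries the formal minus charge and has no other substituent. So the two ends of the chain, C6 and S4, are the atoms that take on new partners.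

The nitrile `CN([C:8]#[N:7])c1ccccc1` brings C8 and N7, joined by the triple bond. C8 carries an amine nitrogen, and that nitrogen bears a methyl group and a phenyl ring. N7 is a terminal atom with no substituent.

The labels fix the pairing: C6 of the chain bonds to N7, and S4 bonds to C8. The sulfur-nitrogen bond of the chain stays in place, and so do the difluoromethyl group and the amine nitrogen with its methyl and phenyl. Every atom of the two reactants ends up in the one product, so this is a plain addition of one molecule to the other.

The product `CN(c1ccccc1)[c:8]1[n:7][c:6](C(F)F)[n:3][s:4]1` has a new five-membered ring, closed by C6-N7 and S4-C8. The difluoromethyl group now stands on this ring at C6 and the amine nitrogen at C8, and the formal charges on N3 and S4 are gone.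

The geometries come from B3LYP-D3(BJ)/def2-SVP; the barriers, electronic energies in the gas phase, count from the separated molecules. The barrier of this step: 9.5 kcal/mol at B3LYP/def2-SVP; 2.3 kcal/mol at B3LYP-D3(BJ)/def2-SVP; the move, -7.2 kcal/mol. Among the 30 steps of its class computed alike the median move is -6.5 kcal/mol; between -7.0 kcal/mol and -5.8 kcal/mol lie eight of ten: this step lies under the lower end of that span. A next step of this class computed alike: its barrier at B3LYP/def2-SVP plus the class's median, give or take 0.7 kcal/mol, is what to expect at B3LYP-D3(BJ)/def2-SVP: it held in eight of ten or more of these steps. This step's own sum, 3.0 kcal/mol, misses its barrier at B3LYP-D3(BJ)/def2-SVP by 0.7 kcal/mol: within the allowance; the allowance is the longer of the span's two sides, so a step beyond the span's nearer end can still lie within the allowance; taken as it is, the barrier at B3LYP/def2-SVP misses that at B3LYP-D3(BJ)/def2-SVP by 7.2 kcal/mol; this step is one of the 30 steps counted.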